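Two molecules, two ways to join them. One partner is `[CH2:1]=[S+:8][O-:4]`, a three-atom unit in which carbon C1 is bonded to sulfur S8 and S8 is bonded to oxygen O4, with a formal plus on sulfur and a formal minus on oxygen. The other is the terminal alkyne `c1cncc(C[C:6]#[CH:3])c1`: C3 carries the hydrogen, and C6 carries the methylene link to the pyridine ring. Either way, C1 and O4 each pick up one alkyne carbon and a ring of five atoms closes. What differs is which end goes to which carbon.

On the substituted carbon at carbon path, drawn as `[CH2:1]=[S+:8][O-:4].c1cncc(C[C:6]#[CH:3])c1>>c1cncc(C[C:6]2=[CH:3][O:4][S:8][CH2:1]2)c1`, the new bonds are C1-C6 and O4-C3, and the product is `C1=C(Cc2cccnc2)CSO1`. On the substituted carbon at oxygen path, drawn as `[CH2:1]=[S+:8][O-:4].c1cncc(C[C:6]#[CH:3])c1>>c1cncc(C[C:6]2=[CH:3][CH2:1][S:8][O:4]2)c1`, the ends swap: the new bonds are C1-C3 and O4-C6, and the product is `[CH:3]1=[C:6](Cc2cccnc2)[O:4][S:8][CH2:1]1`. In both products C1-S8 drops to a single bond, and C6-C3, a triple bond in the alkyne, stands as a double bond in the ring.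

Anyone planning this reaction has a few plain questions. How far along is each path at its transition state? How high is each barrier, counted from the same starting pair? And what separates the two transition states?

A note on terms for what comes next: the bond orders are of Wiberg's kind, in the IAO basis and the charges are IAO charges, at B3LYP-D3(BJ)/def2-SVP. On the first question, the transition state is early in both paths. The two alkyne carbons are where the new bonds land, and their charges are the next thing to read. On the substituted carbon at carbon path, the calculation has a charge of -0.06 e on C6 at the transition state of the substituted carbon at carbon path and a charge of -0.14 e on C3. On the substituted carbon at oxygen path, the optimised structure has a charge of -0.24 e on C3 at the transition state of the substituted carbon at oxygen path and a charge of 0.05 e on C6.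

Now the height of each climb. Energies are given in electronic energy at ωB97M-V/def2-TZVP//B3LYP-D3(BJ)/def2-SVP in the gas phase and a barrier is counted from the separated molecules, unless something else is named. Both paths start from the same pair of separated molecules, and going from the substituted carbon at oxygen path to the substituted carbon at carbon path raises the barrier in electronic energy above the separated molecules at ωB97M-V/def2-TZVP//B3LYP-D3(BJ)/def2-SVP in the gas phase by 2.3 kcal/mol, from 20.3 kcal/mol to 22.6 kcal/mol. On that count, the substituted carbon at oxygen path is favoured over the substituted carbon at carbon path, of the paths computed. For the pair of barriers from the method behind the geometries, the barrier in electronic energy above the separated molecules at B3LYP-D3(BJ)/def2-SVP in the gas phase on the substituted carbon at oxygen path, 10.4 kcal/mol, is lower than that on the substituted carbon at carbon path, 12.0 kcal/mol. At the end of each path stands its ring product, and the reaction energy in electronic energy between the separate, relaxed molecules of the two sides at ωB97M-V/def2-TZVP//B3LYP-D3(BJ)/def2-SVP in the gas phase on the substituted carbon at carbon path, -52.4 kcal/mol, is higher than that on the substituted carbon at oxygen path, -54.3 kcal/mol.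

That leaves the transition states themselves. Start with what they share: the two paths are about the same in the mean share of their change in bond order that the two forming bonds have made and the charge on C1, all at the transition state. Then the differences. How evenly do the two new bonds move on each path? The synchronicity at the transition state of the substituted carbon at oxygen path, 0.73, is smaller than that at the transition state of the substituted carbon at carbon path, 0.85. On the substituted carbon at oxygen path, which of its two new bonds has come further? At the transition state of the substituted carbon at oxygen path, C1-C3 is further along than O4-C6.

The next atom to look at is O4, which goes to C3 on one path and to C6 on the other. The charge on O4 at the transition state of the substituted carbon at carbon path, -0.70 e, is more positive than that at the transition state of the substituted carbon at oxygen path, -0.74 e. Does the charge on O4 at the transition state go along with the barrier in this pair? In this pair the lower barrier in electronic energy above the separated molecules at ωB97M-V/def2-TZVP//B3LYP-D3(BJ)/def2-SVP in the gas phase goes with the more negative charge on O4 at the transition state.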